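Student: What happens in this step, and what reaction energy goes with it: `C[C@H:7]1[CH:1]=[C:8](C2CC2)[CH2:6][C:4]1=[O:2]>>C/[CH:7]=[CH:1]\[C:8](C1CC1)=[CH2:6].[C-:4]#[O+:2]`?

Tutor: Two bonds have to break, C7-C4 and C6-C4, and both of them end at C4, the carbonyl carbon. The step drawn here, read from left to right, is a cheletropic loss of carbon monoxide from a cyclic ketone to a diene. The reactant is a ketone whose carbonyl carbon lies in a five-membered ring, and that ring also contains one carbon-carbon double bond. With C7-C4 and C6-C4 gone, the other four ring atoms make up an open chain running C7, C1, C8, C6. This chain is the diene. C4 and O2 make up carbon monoxide, the second molecule of the product side. C4-O2, a double bond in the ketone, is drawn as a triple bond in carbon monoxide, with a formal negative charge on C4 and a formal positive charge on O2. C7-C1 rises to a double bond. C8-C6 rises to a double bond. C1-C8, the double bond of the ring, drops to a single bond. No bond forms between atoms that are apart in the reactant. A methyl group sits on C7 and the cyclopropyl group on C8, and C6 is a methylene carbon, the terminal carbon of the diene. C7 is a stereocentre in the ketone; in the diene it is one end of C7-C1, drawn with the methyl group and C8 cis across that double bond.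

A reaction energy here is the product side's energy less the reactant side's, taken between the separate, relaxed molecules of the two sides; the class is one in which one molecule becomes two; the geometries, the harmonic frequencies and the energies all come from one level, B3LYP-D3(BJ)/def2-SVP in the gas phase; each species counts as an ideal gas at 1 atm, 298.15 K. For this step the calculation gives a reaction energy of 31.7 kcal/mol in electronic energy and of 16.9 kcal/mol in free energy: its correction is -14.8 kcal/mol. By itself the entropy term is -12.2 kcal/mol: each of the two products has translation and rotation of its own, where the one reactant had a single share; the rest of the correction, -2.6 kcal/mol, is zero-point energy and thermal enthalpy. Over all 8,144 computed steps in which one molecule becomes two, whatever their class, none larger than 24 non-hydrogen atoms, the corrections centre on a median of -15.1 kcal/mol, with four in five between -17.1 kcal/mol and -13.3 kcal/mol; where no class is known, take 15.1 kcal/mol off the electronic reaction energy and keep a margin of 2.0 kcal/mol. The margin is too narrow for some kinds of splitting, though, which take off about 18 kcal/mol. Among 454 counted steps of this class the median correction is -14.8 kcal/mol; -15.3 kcal/mol to -14.1 kcal/mol holds four in five; this step's own correction lies inside that range. Knowing the class sharpens the estimate: take 14.8 kcal/mol off the electronic reaction energy of a further step to reach the one in free energy, margin 0.7 kcal/mol, as far as that range reaches from the median; the two margins come from how far the corrections scatter; the error of the level itself is in neither. For this step the coarser estimate is 16.6 kcal/mol, the computed value 16.9 kcal/mol: 0.3 kcal/mol away, inside the coarser rule's margin of 2.0 kcal/mol. The class's rule on this step: 31.7 kcal/mol less 14.8 kcal/mol gives 16.9 kcal/mol, which is the computed value to the tenth; the nearer estimate is the class's. On the same geometries the more reliable ωB97M-V/def2-TZVP gives this step an electronic reaction energy of +26.9 kcal/mol.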